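Which bonds have to be made and broken in `O=[C:3]1[CH:2]=[CH:6][C@:9]1(F)c1ccncc1>>O=[C:3]=[CH:2]/[CH:6]=[C:9](\F)c1ccncc1`? Read the two sides atom by atom, and trust no name for the change until that is done. On the left, C3, C2, C6 and C9 make up a four-membered ring. C3 carries the oxygen of a carbonyl group, C2 and C6 are joined by a double bond and each bears one hydrogen, and C9 bears the fluorine and the pyridine ring, attached through the ring carbon opposite the nitrogen. On the right, the ring of four is gone: the oxygen, C3, C2, C6 and C9 form an open chain, and the fluorine and the pyridine ring are still on C9. One bond goes: C3-C9 breaks. No atoms that were apart become newly bonded. The rest is a matter of order: C3-C2 rises to a double bond, C6-C9 rises to a double bond, and C2-C6 drops to a single bond.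

As drawn, from left to right, this step is an electrocyclic ring opening of a cyclobutenone to a vinylketene.

A name settles nothing about energy, and what has to be known is quickly listed. Where on the path does the transition state lie? How high is it? What state is C3-C9 in there? And how far above the product end does that point stand?

Answers of this kind need their terms agreed. By bond order is meant the Wiberg bond order in the IAO basis, by charge the IAO charge. What follows is electronic energy at B3LYP-D3(BJ)/def2-SVP in the gas phase wherever nothing else is named, with each barrier counted from the minimum at the reactant end of the path.

The one bond that breaks is the one to watch. Take a point near the beginning of the stretch: how far apart are C3 and C9, and what is the energy? At 2% of the stretch of the path in which the bonds change the electronic energy at B3LYP-D3(BJ)/def2-SVP in the gas phase is 7.2 kcal/mol above the minimum at the reactant end of the path, with C3-C9 at 1.69 Å (bond order 0.81).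

A marker for the bond's own change is needed next: at which place on the stretch does the breaking bond pass the middle of that change? C3-C9 reaches half of its change at 57% of the stretch of the path in which the bonds change.

That leaves the saddle point to be placed. The transition state lies at 64% of that stretch. How is that position to be graded against the bond changes? Judged by how far the bond changes have come, the transition state is late.

A position alone names no height. How high is that saddle point? The climb comes out as a barrier of 27.2 kcal/mol in electronic energy above the minimum at the reactant end of the path at B3LYP-D3(BJ)/def2-SVP in the gas phase. Beside it stands a barrier of 32.8 kcal/mol in electronic energy above the minimum at the reactant end of the path at ωB97M-V/def2-TZVP//B3LYP-D3(BJ)/def2-SVP in the gas phase.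

Still to check is the molecule at that top. What is left of the ring bond between the carbonyl carbon and the carbon bearing the fluorine, in length and in bond order? At 64% of the stretch of the path in which the bonds change the electronic energy at B3LYP-D3(BJ)/def2-SVP in the gas phase is 27.2 kcal/mol above the minimum at the reactant end of the path, with C3-C9 at 2.15 Å (bond order 0.36). At 64% of that stretch the path is not yet at its end: the energy there lies 41.1 kcal/mol above the minimum at the product end of the path. The step has a reaction energy of -13.9 kcal/mol in electronic energy between the minima at the two ends of the path at B3LYP-D3(BJ)/def2-SVP in the gas phase.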